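In `[NH:3]=[CH2:4].[H]/N=N/[CH:9]([C:5]#C)[NH2:7]>>[H]/N=N/[CH:9]=[N:7]/[H].C#[C:5][CH2:4][NH2:3]`, C4-C5 and N3-H7 form, and C5-C9 and H7-N7 break. The steps of its class are taken from two public data sets and computed anew: those in which the same pattern of bonds between the same elements forms, breaks and changes in order.

What are the two partners? One is `[CH2:4]=[NH:3]`, an imine. N3 is double-bonded to C4 and carries one hydrogen, and C4 is a methylene end. The other is `[H]/N=N/[CH:9]([NH2:7])[C:5]#C`, which is built around C9. This carbon has four single bonds: to a hydrogen, to N7 of an amino group, to C5 of an ethynyl group, and to a nitrogen of a nitrogen-nitrogen double bond. That double bond is drawn trans, and its outer nitrogen bears a hydrogen. N7 carries H7 and a second hydrogen. C5 is the inner carbon of the triple bond, whose other carbon bears one hydrogen. All of these atoms are drawn neutral.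

What happens at the imine? C4 gains C5 as a neighbour, and C4-N3 drops to a single bond. N3 gains H7.

What happens at the other partner? C9 gives up the ethynyl group, which keeps its triple bond. N7 gives up H7, and C9-N7 rises to a double bond.

Which atoms take part at the saddle point? There the reacting atoms form a ring of six atoms, running through C4, C5, C9, N7, H7 and N3 and closing back on C4.

What comes out? Two molecules leave. One is `C#CCN`, in which a new carbon-carbon bond links the triple bond to a methylene carbon bearing an amino group. The other is `[H]/[N:7]=[CH:9]/N=N/[H]`, in which N7 bears one hydrogen and is double-bonded to C9.

Counted from the separated molecules: electronic energies, gas phase, geometries from B3LYP-D3(BJ)/def2-SVP throughout. From M06-2X/def2-TZVP to ωB97M-V/def2-TZVP this step's barrier goes from 51.7 kcal/mol to 54.0 kcal/mol: by +2.3 kcal/mol. Of its class 88 steps are computed alike: for them that move has a median of +1.9 kcal/mol, and eight of ten lie between +0.4 kcal/mol and +2.6 kcal/mol: this step lies inside that span. What to allow for on a next step of this class computed alike: 1.5 kcal/mol around the barrier at M06-2X/def2-TZVP with the class's median added, as in eight of ten or more of these steps. For this step the sum is 53.6 kcal/mol and the barrier at ωB97M-V/def2-TZVP 54.0 kcal/mol: 0.4 kcal/mol apart, within the allowance; with nothing added the two barriers lie 2.3 kcal/mol apart; this step is itself among the 88 steps counted.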